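Let's begin with what the forecaster could see, and what it could not. It had the structures, the bonds that change, the level and the medium. It had no number from the calculation, and you should picture yourself in that same seat for a moment.

Here is the step as drawn: `C[N:4]1[C:1](=[O:7])[C:10](=[O:8])[C:3]([N+](=O)[O-])=[C:9]1C(F)(F)F>>C/[N:4]=[C:9](\C(F)(F)F)[C:3]([N+](=O)[O-])=[C:10]=[O:8].[C-:1]#[O+:7]`. The step drawn here, read from left to right, is a loss of carbon monoxide from a pyrrole-2,3-dione to an imidoylketene.

Read the reactant with me. It is a five-membered ring. Walk around it: N4 carries a methyl group, C1 carries O7, C10 carries O8, C3 carries the nitro group, and C9 carries the trifluoromethyl group. Which bonds have to go? N4-C1 and C1-C10 break, and C1 leaves with O7 as carbon monoxide. What stays behind is an open chain. In that chain N4-C9 rises to a double bond, C3-C9 drops to a single bond, and C10-C3 rises to a double bond, while in the departing carbon monoxide C1-O7 rises to a triple bond.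

How would you reason from this alone? The forecaster reasoned that a bond between two adjacent carbonyl carbons would be long and weak. It expected C1-C10 to stretch furthest. The forecaster argued that N4-C1 would break more reluctantly, because the nitrogen lone pair would still be partly shared with the carbonyl at C1. It expected N4-C1 to be the less stretched of the two at the transition state.

And the look of that transition state? The forecaster thought that the release of so stable a diatomic and the conjugation in the ketene would favour the product side, so the transition state should not be late. It judged the transition state to be central, with the two bonds at different stages.

That leaves the height of the barrier. The forecaster reasoned that the push from the nitrogen and the pull from the nitro group would put the barrier below that of a carbocyclic analogue.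

Now open the calculation, and take the two breaking bonds one at a time. The reactant gives you N4-C1 at 1.40 Å at the reactant end of the path and C1-C10 at 1.56 Å. Move along the path to the saddle point, and the optimised structure has N4-C1 at 2.16 Å at the transition state. The forecast of 1.72 Å for N4-C1 was 0.44 Å too short. Its neighbour at C1 comes next, with C1-C10 at 2.12 Å. The forecast of 2.10 Å for C1-C10 was 0.02 Å too short, which counts as a hit. But the guess that C1-C10 would stretch furthest does not hold: N4-C1 is the more stretched of the two.

What is moving in that structure? You find a single imaginary frequency of 216i cm-1. Of the stretching of the two breaking bonds in the imaginary mode, C1-C10 makes up 61%.

How far have the bonds come? The charges are IAO charges and the bond orders are of Wiberg's kind, in the IAO basis, at B3LYP-D3(BJ)/def2-SVP. You can read off N4-C1 with a bond order of 0.25 at the transition state and C1-C10 with a bond order of 0.33. Along the chain that stays behind, the calculation has N4-C9 with a bond order of 1.78, C3-C9 with a bond order of 1.08 and C10-C3 with a bond order of 1.39. The two oxygens show C1-O7 with a bond order of 2.38 and C10-O8 with a bond order of 2.01. Now turn those orders into progress. N4-C1 has made 78% of its change in bond order, and C1-C10 has made 62% of its change in bond order. The two breaking bonds have made 70% of their change in bond order on average. The blind forecast that the transition state would be central does not hold: the transition state is late.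

What about the sequence along the way? Along the path N4-C1 changes before C1-C10, and the path runs in one stage.

Look at the charges as well, atom by atom. The departing carbon goes from 0.38 e on C1 at the reactant end of the path to 0.24 e on C1 at the transition state. The carbon that stays in the chain goes from 0.31 e on C10 at the reactant end of the path to 0.43 e on C10 at the transition state.

Only now do you need energies. Unless something else is named, an energy here is an electronic energy at ωB97M-V/def2-TZVP on geometries from B3LYP-D3(BJ)/def2-SVP in the gas phase and a barrier is counted from the minimum at the reactant end of the path. For the overall change, the calculation gives a reaction energy that comes to 21.7 kcal/mol between the minima at the two ends of the path, in electronic energy at ωB97M-V/def2-TZVP//B3LYP-D3(BJ)/def2-SVP in the gas phase.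

And how high is the climb to the saddle point? It comes out as a 39.2 kcal/mol barrier above the minimum at the reactant end of the path, in electronic energy at ωB97M-V/def2-TZVP//B3LYP-D3(BJ)/def2-SVP in the gas phase. The blind forecast of 32.0 kcal/mol for the barrier in electronic energy above the minimum at the reactant end of the path at ωB97M-V/def2-TZVP//B3LYP-D3(BJ)/def2-SVP in the gas phase was 7.2 kcal/mol too low.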